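`COC[C+]([CH:7]=[CH2:9])[CH:1]=[CH2:2]>>COCC1=[CH:1][CH2:2][CH2:9][CH+:7]1`

`c1cc([C+]([CH:7]=[CH2:9])[CH:1]=[CH2:2])co1>>c1cc(C2=[CH:1][CH2:2][CH2:9][CH+:7]2)co1`

The two reactions shown share their class: either one, taken from left to right as drawn, is a 4 pi electrocyclic ring closure of a pentadienyl cation.

Both the methoxymethyl member and the 3-furyl member share one five-carbon skeleton: an unlabelled central carbon with the positive charge, joined to C1 and to C7, with C1 doubly bonded to C2 and C7 doubly bonded to C9. Each left-hand side is an open chain. Each right-hand side holds a ring of five carbon atoms. In both reactions one bond forms, C9-C2, and it joins the two chain ends. No bond is lost. C1-C2 drops to a single bond, and so does C9-C7. The bond between the central carbon and C1 is drawn double on the right-hand side, where the positive charge stands on C7.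

The one group that is changed sits on the central carbon on both sides: a methoxymethyl group in the methoxymethyl member, a 3-furyl group in the 3-furyl member. It therefore stands on an atom whose bond to C1 changes, next to C1 and C7. The methoxymethyl group is attached through its methylene carbon, which carries the oxygen atom. The 3-furyl group is attached through a carbon of its five-membered ring, which contains one oxygen atom.

Two reaction energies within 1.0 kcal/mol of each other are too close to call; otherwise the more negative one is named as the lower; a reaction energy is, for both members, the difference between the reactant and the product, each at its lowest located minimum, left-hand side subtracted from right-hand side; the structures of reactants and products were optimised once, in the gas phase, and both media use them; neither the kind of energy nor the level changes: each number is an electronic reaction energy at B3LYP-D3(BJ)/def2-SVP.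

The methoxymethyl member has a reaction energy of -19.1 kcal/mol in the gas phase, the 3-furyl member one of -7.4 kcal/mol: a difference of 11.7 kcal/mol, and the methoxymethyl member lies lower.

In a conductor-like polarizable continuum model of acetonitrile the reaction energy of the methoxymethyl member is -20.7 kcal/mol and that of the 3-furyl member -12.7 kcal/mol: the methoxymethyl member is lower in reaction energy by 8.0 kcal/mol.

The difference, the 3-furyl member's reaction energy less the methoxymethyl member's, is itself a reaction energy: that of a formal exchange, the 3-furyl member's reaction run forwards and the methoxymethyl member's run backwards.

Between the gas phase and the conductor-like model of acetonitrile the shifts in reaction energy are -1.6 kcal/mol for the methoxymethyl member, -5.3 kcal/mol for the 3-furyl member; the difference reads +11.7 kcal/mol in the gas phase and +8.0 kcal/mol in the conductor-like model of acetonitrile and so changes by 3.7 kcal/mol.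

From 33 reactions of this class 46 pairs were formed and counted: the median sizes are 4.7 kcal/mol for the shift of a reaction energy and 2.0 kcal/mol for the change of a difference; in eight pairs out of ten the change stays at 3.7 kcal/mol or less; ranking is possible in the gas phase for 44 pairs: in the conductor-like model of acetonitrile the ranking comes out the same in 42, opposite in none, too close to call in 2; the pairs counted for the class include this pair.

If a further pair from the class is to be judged, the difference in the gas phase serves as the estimate in the conductor-like model of acetonitrile, to within 3.7 kcal/mol eight times out of ten; the lower member stays the lower in 42 of 44 pairs that can be ranked; a difference changes by 2.0 kcal/mol in the median, a reaction energy on its own shifts by 4.7 kcal/mol: at least twice as much; whether the continuum model is right in itself, these counts do not say.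

For this pair the rule is off by 3.7 kcal/mol, a miss within the 3.7 kcal/mol that covers eight pairs in ten; in the gas phase as in the conductor-like model of acetonitrile, the lower reaction energy belongs to the methoxymethyl member.

How often such an estimate holds was counted on some computed cases of the class; for further cases it may hold less often.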